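What can be trusted before any energy is known? Only the drawing. In `c1ccc([C:5]#[N+:6][S-:9])cc1` the phenyl ring sits on C5, which is triple-bonded to N6. N6 carries the formal plus charge, while S9 at the far end carries the formal minus charge and no further group. In `CCCC[C:3]#[CH:7]` a butyl chain sits on C3, and its triple-bond partner C7 bears a hydrogen. C5 and S9 must each find a carbon of that triple bond, and the drawing allows two ways to pair them.

Which bonds does each way make? One way is drawn `c1ccc([C:5]#[N+:6][S-:9])cc1.CCCC[C:3]#[CH:7]>>CCCC[c:3]1[c:5](-c2ccccc2)[n:6][s:9][cH:7]1`: C5-C3 forms and S9-C7 forms, and this is the substituted carbon at carbon path. Its product, `CCCCc1csnc1-c1ccccc1`, has the butyl and phenyl groups on neighbouring ring carbons. The rival is drawn `c1ccc([C:5]#[N+:6][S-:9])cc1.CCCC[C:3]#[CH:7]>>CCCC[c:3]1[s:9][n:6][c:5](-c2ccccc2)[cH:7]1`: C5-C7 forms and S9-C3 forms, and this is the substituted carbon at sulfur path. Its product, `CCCC[c:3]1[cH:7][c:5](-c2ccccc2)[n:6][s:9]1`, has the butyl group on the ring carbon next to S9, with C7 and its hydrogen between the two substituted carbons. Each product is a ring of five atoms.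

What would someone say who had seen the structures and no number? The forecaster reasoned that the bond at C5 would be the tighter of the two forming bonds and that the long bond at S9 would trail it. The forecaster argued that C3 on C5 would force the butyl chain and the phenyl ring into the same region of space. It reasoned that C7 on C5 would keep these groups apart. It thought that the butyl chain should sit comfortably beside S9 with its long bond. It thought that the butyl group would also make C3 a good partner for S9. The forecaster expected that the substituted carbon at sulfur path would have the lower barrier.

What follows is electronic energy at ωB97M-V/def2-TZVP on geometries from B3LYP-D3(BJ)/def2-SVP in the gas phase, with each barrier counted from the separated molecules, wherever nothing else is named. The blind forecast that the substituted carbon at sulfur path would have the lower barrier does not hold: the barrier in electronic energy above the separated molecules at ωB97M-V/def2-TZVP//B3LYP-D3(BJ)/def2-SVP in the gas phase on the substituted carbon at sulfur path, 11.5 kcal/mol, and that on the substituted carbon at carbon path, 12.3 kcal/mol, are about the same.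

How wide is the gap when it is stated on its own? The barrier in electronic energy above the separated molecules at ωB97M-V/def2-TZVP//B3LYP-D3(BJ)/def2-SVP in the gas phase of the substituted carbon at carbon path and that of the substituted carbon at sulfur path lie 0.8 kcal/mol apart, which counts as about the same. The substituted carbon at sulfur path and the substituted carbon at carbon path lie too close to name a winner.

What has to be known next is the state of the bonds and atoms at each saddle point, and that needs a convention. The charges are IAO charges and the bond orders are of Wiberg's kind, in the IAO basis, at B3LYP-D3(BJ)/def2-SVP. How far along its path does each saddle point stand? The transition state is early in both paths. Do the two forming bonds keep pace with each other? At the transition state of the substituted carbon at carbon path, S9-C7 and C5-C3 are about equally far along. Can the progress of the bonds tell the two orientations apart? The two paths are about the same in the mean share of their change in bond order that the two forming bonds have made and the synchronicity, all at the transition state.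

Where, then, does the charge sit, atom by atom? The calculation places a charge of 0.12 e on C5 at the transition state of the substituted carbon at sulfur path, with a charge of -0.28 e on C7 and a charge of 0.00 e on C3 beside it. The other orientation shows a charge of 0.10 e on C5 at the transition state of the substituted carbon at carbon path, with a charge of -0.22 e on C7 and a charge of -0.07 e on C3 beside it. That leaves the atom that both paths share at the far end of the chain. At S9, the charge on S9 at the transition state of the substituted carbon at carbon path, 0.05 e, is more positive than that at the transition state of the substituted carbon at sulfur path, 0.01 e.

And what of the two isomeric products, once each has been relaxed on its own? The reaction energy in electronic energy between the separate, relaxed molecules of the two sides at ωB97M-V/def2-TZVP//B3LYP-D3(BJ)/def2-SVP in the gas phase on the substituted carbon at sulfur path, -86.0 kcal/mol, is lower than that on the substituted carbon at carbon path, -84.4 kcal/mol.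

One question remains for a sceptic: does the spacing of the two barriers hang on the method behind the energies? For the orientation that joins S9 to C3, the calculation also has a barrier of 7.4 kcal/mol in electronic energy above the separated molecules at B3LYP-D3(BJ)/def2-SVP in the gas phase on the substituted carbon at sulfur path. For the orientation that joins S9 to C7, it has a barrier of 8.4 kcal/mol in electronic energy above the separated molecules at B3LYP-D3(BJ)/def2-SVP in the gas phase on the substituted carbon at carbon path.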